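We begin at the far end of the drawing: `[H]/N=C(/N)N/N=[CH:4]/[c:2]1n2ccsc2[n:1][c:8]1-[c:9]1[cH:3]c(O)cc[c:6]1[OH:7]`. At that end sits a guanidine-like carbon carrying an amino group and an imino group, and a nitrogen-nitrogen link leads from it to a hydrazone carbon bearing H4. That carbon joins C2, a member of an imidazole ring fused to a thiazole ring, the pair sharing one nitrogen and one carbon, with sulfur in the thiazole. The source of energies and geometries is a neural network potential, OrbMol v2. We keep walking around the imidazole ring and reach C8, bonded to both C2 and N1. From C8 a single bond runs to C9 of a benzene ring carrying two hydroxy groups, and this bond is our moving part. The motion is a turn around the bond linking two aromatic rings, through the plane. Now we look at who stands guard around that bond. Of the four atoms beside the axis, C2 bears an alkene or imine carbon, N1 is bare, C6 bears a hydroxy group and C3 bears a hydrogen. The drawing leaves several things open, and we write them on the board. How far from the plane do the rings sit at each stage? Which atoms meet at the top? How tight do the contacts on each edge become? Does the angle at C9 open, and does the axis stretch? What does the passage cost, and do the two ends differ in energy? The potential was built to copy ωB97M-V with def2-TZVPD. We take the geometry first. The twist about C8-C9 is about 35° at the outset, 4° at the top and about 35° at the finish. At the top C2 faces C3 and N1 faces C6. The dihedral angle C2-C8-C9-C6 measures 176° at the top. On the edge where C2 faces C3, the closest contact at the top is H4···H3 at 1.81 Å. At the top, where N1 meets C6, N1···H7 is down to 1.72 Å. Next we check the framework around the axis. At the outset the angle C8-C9-C6 is 120°, at the top 121°, at the finish 120°. C8-C9 is 1.47 Å at all three points. That leaves the energies. Gas-phase electronic energy is meant, measured from the starting form. For this passage we write down a barrier of 2.9 kcal/mol on the board. One initial conformer lies behind the barrier. The end minus the start is 0.3 kcal/mol, too little to call one the lower. One last note goes in the margin of our board. A second flat form, C2 beside C6, was left out.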